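The reacting atoms form a ring of six atoms at the saddle point of this step, so that ring is where I start. The overall change, as drawn, is `[H]/N=[CH:4]/[CH:5](C)[CH:6]=[O:3].C[OH:8]>>[H]/N=[CH:4]/[CH:6]([OH:3])[CH:5](C)[O:8]C`. In `[H]/N=[CH:4]/[CH:5](C)[CH:6]=[O:3]`, C5 carries the methyl group and is bonded to both C4 and C6. C4 is doubly bonded to nitrogen, and C6 is doubly bonded to O3. The partner is methanol, `C[OH:8]`. In the product, `[H]/N=[CH:4]/[CH:6]([OH:3])[CH:5](C)[O:8]C`, C4 is bonded to C6, and the methoxy oxygen O8 is bonded to C5. Three bonds form in the same step: C6-C4, C5-O8 and O3-H8. Two break: C5-C4 and O8-H8. C6-O3 drops to a single bond.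

The saddle point and the minima on both sides were optimised at B3LYP-D3(BJ)/def2-SVP in gas phase. Every other level in these notes is a single point on those geometries. How high is this step, and how far does the number differ from level to level? The level is B3LYP-D3(BJ)/def2-SVP in the gas phase and the energies are given in electronic energy, unless something else is named; a barrier is counted from the separated molecules. The calculation finds a 59.2 kcal/mol barrier in electronic energy above the separated molecules at B3LYP-D3(BJ)/def2-SVP in the gas phase.

Next, on the same geometries with the dispersion term switched off, the step comes out with a 63.0 kcal/mol barrier in electronic energy above the separated molecules at B3LYP/def2-SVP//B3LYP-D3(BJ)/def2-SVP in the gas phase. What does the dispersion term do to the barrier? At B3LYP-D3(BJ)/def2-SVP, in electronic energy, the D3(BJ) dispersion term lowers the barrier, counted from the separated molecules, by 3.8 kcal/mol.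

Two more levels remain, and each differs from the geometry's own level in both functional and basis set. How large is the shift at each of them? On the same geometries, the first comes out at a 65.8 kcal/mol barrier in electronic energy above the separated molecules at M06-2X/def2-TZVP//B3LYP-D3(BJ)/def2-SVP in the gas phase. In electronic energy in the gas phase, the change from B3LYP-D3(BJ)/def2-SVP to M06-2X/def2-TZVP//B3LYP-D3(BJ)/def2-SVP raises the barrier, counted from the separated molecules, by 6.6 kcal/mol. The second, again on those geometries, comes out at a 65.1 kcal/mol barrier in electronic energy above the separated molecules at ωB97M-V/def2-TZVP//B3LYP-D3(BJ)/def2-SVP in the gas phase. In electronic energy in the gas phase, the change from B3LYP-D3(BJ)/def2-SVP to ωB97M-V/def2-TZVP//B3LYP-D3(BJ)/def2-SVP raises the barrier, counted from the separated molecules, by 5.9 kcal/mol.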